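Start with the bonds to be made and broken in `C[C:4](C)=[N+:6]=[N-:3].COC(=O)C[C:8]#[C:1]C>>COC(=O)C[C:8]1=[C:1](C)[N:3]=[N:6][C:4]1(C)C`: C4-C8 and N3-C1 have to form, C4-N6 drops to a single bond, and C8-C1 goes from a triple bond to a double bond. Which atoms meet? Look at the left side of the drawing. C4 carries two methyl groups and is joined to N6, and N3 is the end nitrogen, with a formal negative charge, while N6 has a formal positive charge. In the other molecule, C1 carries a methyl group and C8 carries the methylene linked to the ester group. The product holds a ring of five atoms: C4, N6, N3, C1 and C8. The step drawn here, read from left to right, is a 1,3-dipolar cycloaddition of a diazo compound to an alkyne.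

At the saddle point the reacting atoms form a ring of five atoms. That saddle point and the minima on both sides were optimised at B3LYP-D3(BJ)/def2-SVP, and every other level you meet in this case is a single point on those structures. So what do you want to know? How high is the barrier, and how far does the number differ from level to level?

One convention to fix now: here the level is B3LYP-D3(BJ)/def2-SVP in the gas phase, energies are told in electronic energy and a barrier is measured from the separated molecules, save where something else is named. Our starting point is a 10.4 kcal/mol barrier at B3LYP-D3(BJ)/def2-SVP in the gas phase, in electronic energy, above the separated molecules.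

What happens when you keep the structures and change the level? The first single point gives an 18.4 kcal/mol barrier at B3LYP/6-31G(d)//B3LYP-D3(BJ)/def2-SVP in the gas phase, in electronic energy, above the separated molecules. The second keeps that basis set and brings a 9.2 kcal/mol barrier at B3LYP-D3(BJ)/6-31G(d)//B3LYP-D3(BJ)/def2-SVP in the gas phase, in electronic energy, above the separated molecules. The third comes out with a 16.4 kcal/mol barrier at ωB97X-D/def2-TZVP//B3LYP-D3(BJ)/def2-SVP in the gas phase, in electronic energy, above the separated molecules.

Now the reaction energies, in the same order. The geometry's own level has a reaction energy of -57.7 kcal/mol at B3LYP-D3(BJ)/def2-SVP in the gas phase, in electronic energy, between the separate, relaxed molecules of the two sides. The first single point brings a reaction energy of -50.9 kcal/mol at B3LYP/6-31G(d)//B3LYP-D3(BJ)/def2-SVP in the gas phase, in electronic energy, between the separate, relaxed molecules of the two sides. The second brings a reaction energy of -61.1 kcal/mol at B3LYP-D3(BJ)/6-31G(d)//B3LYP-D3(BJ)/def2-SVP in the gas phase, in electronic energy, between the separate, relaxed molecules of the two sides. The third brings a reaction energy of -59.1 kcal/mol at ωB97X-D/def2-TZVP//B3LYP-D3(BJ)/def2-SVP in the gas phase, in electronic energy, between the separate, relaxed molecules of the two sides.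

And how far does each barrier lie from the one at the geometry's own level? Go through the levels once more, and watch the sign each time. Take the first: from B3LYP-D3(BJ)/def2-SVP to B3LYP/6-31G(d)//B3LYP-D3(BJ)/def2-SVP the barrier, counted from the separated molecules, rises by 8.0 kcal/mol; both barriers are in electronic energy in the gas phase. Then the second: from B3LYP-D3(BJ)/def2-SVP to B3LYP-D3(BJ)/6-31G(d)//B3LYP-D3(BJ)/def2-SVP the barrier, counted from the separated molecules, falls by 1.2 kcal/mol; both barriers are in electronic energy in the gas phase. Finally, the third: from B3LYP-D3(BJ)/def2-SVP to ωB97X-D/def2-TZVP//B3LYP-D3(BJ)/def2-SVP the barrier, counted from the separated molecules, rises by 6.0 kcal/mol; both barriers are in electronic energy in the gas phase.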